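I start with the bonds to make and break in `C1C[N+:7]([O-:8])=[CH:4]C1.C/[CH:2]=[N:5]/C>>C[C@@H:2]1[C@@H:4]2CCC[N:7]2[O:8][N:5]1C`. C4-C2 is a new bond. O8-N5 is a new bond. That makes two bonds to form, and no bond breaks as drawn. C4-N7 drops to a single bond. C2-N5 drops to a single bond.

Now the partners, one at a time. One partner is `C1C[N+:7]([O-:8])=[CH:4]C1`. It is a five-membered ring. N7 sits in that ring, double-bonded to C4, and carries the formal plus charge. O8 is attached to N7 and carries the formal minus charge. The other partner is `C/[CH:2]=[N:5]/C`. C2 is double-bonded to N5. C2 bears a methyl group and one hydrogen. N5 bears a methyl group.

The product is `C[C@@H:2]1[C@@H:4]2CCC[N:7]2[O:8][N:5]1C`. I walk round its new ring: C2, C4, N7, O8, N5, and back to C2. That is a ring of five atoms, and it shares C4-N7 with the old ring. N7 now has three single bonds: to C4, to O8 and to its ring methylene carbon. N5 also has three: to C2, to O8 and to its methyl carbon. O8 has two single bonds, to N7 and to N5. Both formal charges are gone from the drawing. The path I follow is the endo one.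

The step drawn here, read from left to right, is a 1,3-dipolar cycloaddition of a nitrone to an imine. This way round is computed here as a rival to the other one; whether partners of these two kinds take it in an experiment is not said here.

Two things stay open for me: where the transition state lies, and how high it stands. I fix my terms now. Unless something else is named, an energy here is an electronic energy at B3LYP-D3(BJ)/def2-SVP in the gas phase, and a barrier is counted from the complex of the two partners. Bond orders are Wiberg bond orders in the IAO basis.

I take the path from the reactant end. I look at the pairs C4, C2 and O8, N5. At 1% of the stretch of the path in which the bonds change the electronic energy at B3LYP-D3(BJ)/def2-SVP in the gas phase is 10.4 kcal/mol above the complex of the two partners, with C4-C2 at 2.63 Å (bond order 0.05), O8-N5 at 2.56 Å (0.04).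

Now I go to the top of the path. Where does the transition state lie? The transition state comes at 55% of the stretch of the path in which the bonds change. How high is it? The climb comes out as a 29.2 kcal/mol barrier in electronic energy above the complex of the two partners at B3LYP-D3(BJ)/def2-SVP in the gas phase. Beside that stands a 32.5 kcal/mol barrier in electronic energy above the complex of the two partners at ωB97M-V/def2-TZVP//B3LYP-D3(BJ)/def2-SVP in the gas phase. How far have the two forming bonds come by then, in bond order? The two forming bonds have made 51% of their change in bond order at the transition state, on average: by that measure (under 40% early, over 60% late) it is central; where it lies on the way, in per cent of the stretch, is another measure. Along the path the bonds change in one stage.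

Now the other side of the saddle point. Again I look at C4-C2 and O8-N5. At 98% of the stretch of the path in which the bonds change the electronic energy at B3LYP-D3(BJ)/def2-SVP in the gas phase is 20.1 kcal/mol above the complex of the two partners, with C4-C2 at 1.58 Å (bond order 0.93), O8-N5 at 1.59 Å (0.83). The point at 98% of that stretch is not the path's end: its energy stands 5.6 kcal/mol above the minimum at the product end of the path. The calculation assigns the step a 14.5 kcal/mol reaction energy in electronic energy between the minima at the two ends of the path at B3LYP-D3(BJ)/def2-SVP in the gas phase.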